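Groups first, read off the drawing of `C=[C:3](/[N:9]=[N:4]/C)[CH:2]=O>>C=[C:3]=[N:9][N:4](C)[CH:2]=O`: C3 is an alkene carbon with a methylene end on it, and it also carries the formyl group through C2 and the nitrogen N9, while N9 is double-bonded to N4, which carries a methyl group.

In this step a carbon-nitrogen bond forms, a carbon-carbon bond breaks, a carbon-nitrogen single bond becomes a double bond and a nitrogen-nitrogen double bond becomes a single bond; the steps of its class, steps that start from one molecule, taken from a public data set and computed anew, all share this pattern of bonds between the same elements. For the class it counts which bonds change and which of them share an atom, nothing else in the molecule; no member has more than 10 non-hydrogen atoms.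

The reactant is an open-chain molecule with three unsaturated units at or beside C3: the carbon-carbon double bond to the methylene end, the carbonyl at C2 and the nitrogen pair. C2 is an aldehyde carbon, with one hydrogen and a double bond to oxygen. Here C3-C2 breaks and C2-N4 forms, in the same step, and the formyl group ends up on N4, the nitrogen two bonds away from C3. Over the same atoms, C3-N9 rises to a double bond and N9-N4 drops to a single bond. At the saddle point the reacting atoms C2, C3, N9 and N4 form a ring of four atoms. The product, `C=[C:3]=[N:9][N:4](C)[CH:2]=O`, is new in two places: C3 now has double bonds on both sides, to the methylene carbon and to N9, and N4 now bears three single-bonded groups, namely methyl, formyl and N9.

The two barriers are taken from the minimum at the reactant end of the path; one level serves throughout, B3LYP-D3(BJ)/def2-SVP in the gas phase, for geometries and harmonic frequencies too; in this class one molecule passes through the saddle point. The zero-point energy is the vibrational energy left at absolute zero; the saddle point's share less the starting point's is added to the electronic barrier. With zero-point energy the barrier of this step reads 44.0 kcal/mol, in electronic energy 45.3 kcal/mol: they differ by the correction, -1.3 kcal/mol. 31 of this class's steps give a median correction of -2.1 kcal/mol; their middle four fifths span -2.9 kcal/mol to -1.4 kcal/mol; the step told here lies over that range. An estimate for a further step of the class: its electronic barrier with 2.1 kcal/mol taken off, give or take 0.8 kcal/mol; at least four counted steps in five bear that out. Here: 43.2 kcal/mol with the median correction, 44.0 kcal/mol by the calculation: 0.8 kcal/mol apart, inside the margin; the margin is the longer of that range's two sides from the median, so a step beyond the end nearer the median can still lie inside it.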